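`O=[N+]([O-])c1ccccc1-c1sc2ccccc2c1[CH:6]=[O:1].[IrH+:4]<-1<-2<-3<-45(<-[c]6([c]4(C)[c]1(C)[c-]3([c]62C)C)C)<-[NH2:3]CC[N:2]5S(=O)(C)=O`

I look at the organic partner first. It is an aldehyde, with C6 bonded to O1, and C6 sits on a benzothiophene, on the thiophene carbon beside the one that holds a nitrophenyl ring. Here is the step. `O=[N+]([O-])c1ccccc1-c1sc2ccccc2c1[CH:6]=[O:1].[IrH+:4]<-1<-2<-3<-45(<-[c]6([c]4(C)[c]1(C)[c-]3([c]62C)C)C)<-[NH2:3]CC[N:2]5S(=O)(C)=O>>O=[N+]([O-])c1ccccc1-c1sc2ccccc2c1[CH2:6][OH:1].[Ir+:4]<-1<-2<-3<-45(<-[c]6(C)[c]4([c]3(C)[c-]2(C)[c]16C)C)[N:2](S(=O)(=O)C)CC[NH:3]5`. As drawn, the step is a transfer of two hydrogens, one from iridium and one from nitrogen, to a carbonyl group. I read H4 on Ir4 and H3 on N3. As the drawing has it, C6-H4 and O1-H3 form, and Ir4-H4 and N3-H3 break. Behind geometries and energies stands a neural network potential, OrbMol v2. In the starting complex Ir4 bears pentamethylcyclopentadienyl and a mesylated ethylenediamine. The charges drawn on the metal and on its ring cancel, and the complex is neutral. At the start and at the end the two molecules make up one complex.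

The forecaster saw the drawing, the kind of step, the method and a note on the starting form, and no number. The forecaster took H4 as quite hydridic, with the electron-rich ring on Ir4 feeding the metal and the mesyl group on N2 tempering that a little while acidifying H3. It judged C6 open to attack and activated by the heteroaryl frame, which it mistook for electron-poor although a benzothiophene is electron-rich, with the nitroaryl group adding mild pull and the biaryl twist adding little crowding. It pictured a concerted, asynchronous, outer-sphere event in which H4 moved to C6 first while O1 stayed hydrogen-bonded to H3, with the proton following late. It reasoned that this pre-organised ring of atoms, counted from a hydrogen-bonded start, argued for a low barrier. The forecaster set strong new bonds to carbon and oxygen against the lost metal-hydride bond and an unsaturated metal only partly rescued by nitrogen, and it judged the step near thermoneutral, leaning slightly uphill. From an aldehyde it took to be reactive and from that balance, it expected the saddle to be early to central, with the metal-hydride bond stretched only modestly and the new carbon-hydrogen contact still long.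

I read the lengths first. In the first minimum Ir4-H4 is 1.60 Å, at the saddle point 1.92 Å. N3-H3 passes from 1.02 Å in the first minimum to 1.20 Å in the transition state. C6-H4 passes from 1.22 Å at the saddle to 1.09 Å in the second minimum. O1-H3 is 0.97 Å in the second minimum. O1-C6 passes from 1.22 Å in the first minimum to 1.33 Å at the saddle and to 1.42 Å in the second minimum. In the first minimum Ir4-N3 is 2.15 Å, at the transition state 2.09 Å, in the second minimum 1.93 Å. Ir4-N2 is 2.12 Å in the first minimum, 2.08 Å at the saddle and 2.08 Å in the second minimum. The angle Ir4-H4-C6 measures 149° in the transition structure. At the transition state the hydride lies nearer to carbon than to the metal but still bridges both, and the proton is on the move. The saddle-point length of O1-H3 is left out, as the method fixes it less well. Now the verdicts on geometry. The guess of 1.55 Å for C6-H4 in the transition state lay 0.33 Å too long. The guess of 1.72 Å for Ir4-H4 at the saddle was 0.20 Å too short. OrbMol v2 aims to copy ωB97M-V/def2-TZVPD; a small network taught at this level on like steps corrected its electronic energies. Now I turn to the energies. The scale is gas-phase electronic energy, from the first minimum. I read a barrier of 20.8 kcal/mol. Just one starting arrangement and conformer of the partners was followed. The step ends 6.8 kcal/mol above its start. Zero-point energy is not part of the electronic energies, while a hydrogen moves in this step. Now the verdicts on energy. For the barrier the forecast stood at 9.0 kcal/mol, 11.8 kcal/mol too low. The forecast of 2.0 kcal/mol for the end minus the start turned out 4.8 kcal/mol too low.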